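`C=[CH:9][NH:7][NH:8][NH2:1]`

Let us take this case bond by bond. N1-C9 forms, N7-C9 breaks and N8-N1 breaks; that is the whole list of bonds made and lost, and you can read it straight off the labelled reaction `C=[CH:9][NH:7][NH:8][NH2:1]>>[H]/[N:7]=[N:8]\[H].C=[CH:9][NH2:1]`.

Look at the reactant `C=[CH:9][NH:7][NH:8][NH2:1]`. A vinyl group ends in C9, and C9 carries a chain of three nitrogen atoms: N7 is bonded to C9, N8 comes next, and N1 is the terminal amino nitrogen. What do the products look like? One is `[H]/[N:7]=[N:8]\[H]`, made of N7 and N8 alone, each with its hydrogen. The other is `C=[CH:9][NH2:1]`, in which C9 now holds N1. So the carbon swaps one nitrogen of the chain for the other, and the two middle nitrogens leave as a molecule of their own. N8-N7 is drawn single in the reactant and rises to a double bond in the product.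

Which atoms take part? C9, N7, N8 and N1, and no others. At the transition state the reacting atoms form a ring of four atoms.

Now the open questions, and you may keep them in mind as we walk. Where on the way does the transition state lie? How high is it? And do the new bond and the breaking bonds change together, or one after the other?

Two conventions are needed for the walk. On the energies: barriers are counted from the minimum at the reactant end of the path; unless something else is named they are given in electronic energy, in the gas phase, at B3LYP-D3(BJ)/def2-SVP. On the bonds: the bond orders are of Wiberg's kind, in the IAO basis and the charges are IAO charges.

Start at the reactant end and look at the distance between the amino nitrogen and the carbon, and at the two bonds of the chain that have to go. 1% into the stretch of the path in which the bonds change, the electronic energy at B3LYP-D3(BJ)/def2-SVP in the gas phase stands at 35.9 kcal/mol above the minimum at the reactant end of the path; N1-C9 is 2.09 Å long (bond order 0.12), N7-C9 is 1.47 Å long (1.02), N8-N1 is 1.40 Å long (1.05).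

What is there to look for next? The top of the path. As for its place, the transition state lies at 47% of the stretch of the path in which the bonds change. Its height comes out as a 77.2 kcal/mol barrier in electronic energy above the minimum at the reactant end of the path at B3LYP-D3(BJ)/def2-SVP in the gas phase. A single-point energy on the same geometry yields a 74.2 kcal/mol barrier in electronic energy above the minimum at the reactant end of the path at ωB97M-V/def2-TZVP//B3LYP-D3(BJ)/def2-SVP in the gas phase.

How do the three bonds stand relative to each other up there? Take them in pairs. N1-C9 is further along than N7-C9 at the transition state, and at the transition state, N1-C9 is further along than N8-N1.

That is a picture of one place only. What about the sequence over the whole way? In the calculation, along the path N1-C9 changes before N8-N1. You can pin this down bond by bond: N1-C9 reaches half of its change at 32% of the stretch of the path in which the bonds change, whereas N8-N1 reaches half of its change at 65% of that stretch.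

Is there a resting place anywhere between the two ends? On that count, the path runs in one stage.

Finally go to the product end and look at the same three distances once again, now asking what holds C9 and what has let go of it. 98% into the stretch of the path in which the bonds change, the electronic energy at B3LYP-D3(BJ)/def2-SVP in the gas phase stands at 27.7 kcal/mol above the minimum at the reactant end of the path; N1-C9 is 1.41 Å long (bond order 1.09), N7-C9 is 2.34 Å long (0.05), N8-N1 is 2.12 Å long (0.12).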